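Four groups sit on the reacting atoms of the step `C[N-:9][N+:6]#[C:7]C(F)(F)F.CS[C:4]#[C:8]C>>CS[c:4]1[c:7](C(F)(F)F)[n:6][n:9](C)[c:8]1C`. The step drawn here, read from left to right, is a 1,3-dipolar cycloaddition of a nitrile imine to an alkyne. The nitrile imine `C[N-:9][N+:6]#[C:7]C(F)(F)F` has the chain C7, N6, N9, with a triple bond between C7 and N6, a formal positive charge on N6 and a formal negative charge on N9. A trifluoromethyl group stands on C7 and a methyl group on N9. The alkyne `C[C:8]#[C:4]SC` carries different groups at the two ends of its triple bond: a methylthio group on C4 and a methyl group on C8. The product `CS[c:4]1[c:7](C(F)(F)F)[n:6][n:9](C)[c:8]1C` is a pyrazole, one molecule with a ring of five atoms made up of C4, C7, N6, N9 and C8. Two bonds are new on the product side. C7-C4 forms between the carbon bearing the trifluoromethyl group and the carbon bearing sulfur, and N9-C8 forms between the nitrogen bearing a methyl group and the alkyne carbon bearing the other methyl group. The triple bonds C7-N6 and C4-C8 of the reactant side are double bonds in a Kekulé drawing of the pyrazole, and the product carries formal charges on neither N6 nor N9. The trifluoromethyl and methylthio groups stand on neighbouring ring carbons, and the two methyl groups stand on the neighbouring ring atoms C8 and N9. The level is B3LYP-D3(BJ)/def2-SVP in the gas phase, for geometries and harmonic frequencies too; in this class two molecules become one; for both reaction energies the reactant side's energy is taken off the product side's: a difference between the separate, relaxed molecules of the two sides. This step has an electronic reaction energy of -115.9 kcal/mol; with zero-point energy it stands at -110.7 kcal/mol: a correction of +5.2 kcal/mol. Every vibration keeps some energy even at absolute zero, its zero-point energy; where two molecules join, part of their translation and rotation turns into new vibrations, which add to the product side's zero-point energy. For the 22,029 computed steps of whatever class in which two molecules become one, the largest with 28 non-hydrogen atoms, the correction has a median of +4.5 kcal/mol, and four in five lie between +3.4 kcal/mol and +5.6 kcal/mol; where no class is known, add 4.5 kcal/mol to the electronic reaction energy and keep a margin of 1.1 kcal/mol. That count is mostly of cycloadditions, though, and a whole class of any kind can lie outside its margin. The 384 steps counted for this class have their median correction at +5.8 kcal/mol, and four in five of the corrections lie between +5.3 kcal/mol and +7.0 kcal/mol; this step's own correction lies under that range. With the class known, add 5.8 kcal/mol to a further step's electronic reaction energy to get the one with zero-point energy, with a margin of 1.2 kcal/mol, that range's farthest reach from its median; such a margin covers the correction alone and says nothing of how accurate either reaction energy is. Here the rule by the count of molecules yields -111.4 kcal/mol and the calculation -110.7 kcal/mol: a gap of 0.7 kcal/mol, inside that rule's margin of 1.1 kcal/mol. With the class known, -115.9 kcal/mol plus 5.8 kcal/mol comes to -110.1 kcal/mol, which leaves 0.6 kcal/mol to the computed -110.7 kcal/mol, inside the class's margin of 1.2 kcal/mol; here the class's rule comes nearer; since the class's margin is the longer side of the class's range, a step beyond the end nearer the median can still lie inside that margin.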